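Two groups sit on neighbouring carbons of this ring, a silyl group and a methyl ester: `COC(=O)[C:4]1=[CH:1][CH:6]=[CH:3][C@@H:9]1[SiH3:7]>>COC(=O)[C:4]1=[CH:9][C@@H:3]([SiH3:7])[CH:6]=[CH:1]1`. The ring has five carbon atoms and two double bonds in the reactant, and it has five carbon atoms and two double bonds in the product as well. In the reactant, the silicon Si7 stands on C9, the one ring carbon that carries four single bonds: one to silicon, one to hydrogen, one to C4 and one to C3. C4 bears the ester group and is doubly bonded to C1. On the other side of C9, C3 carries a hydrogen and is doubly bonded to C6. The link between the two double bonds, C6-C1, is single as drawn.

Now the product. Silicon stands on C3, which now carries four single bonds, and C9 has become a ring carbon with one hydrogen and a double bond to C4. C6 and C1 share the second double bond of the ring. The ester group stays on C4, and each of the four other ring carbons keeps its hydrogen. So the two structures are isomers, and the one group that changes its place is the silyl group, which passes from one ring carbon to the next. In the reactant the silyl group and the ester group stand on adjacent carbons; in the product C9 lies between them. Each side has one stereocentre as drawn, C9 in the reactant and C3 in the product. Si7-C9 breaks and Si7-C3 forms in the same step. The two ring double bonds each take a new position in the same step. How high is the barrier to this move of silicon?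

Energies are electronic, at B3LYP-D3(BJ)/def2-SVP; the barrier is counted from the minimum at the reactant end of the path; each number in a solvent rests on single points at the gas-phase geometries and is set against the gas phase; 0.5 kcal/mol or less counts as about the same. In the calculation this step has a barrier of 14.6 kcal/mol in the gas phase. In the conductor-like model acetonitrile lowers the barrier by 0.7 kcal/mol and toluene lowers it by 0.4 kcal/mol: the second counts as about the same as in the gas phase. In SMD acetonitrile lowers the barrier by 0.7 kcal/mol and toluene lowers it by 0.3 kcal/mol: the second counts as about the same as in the gas phase. For each solvent the two continuum models, the conductor-like one and SMD, give barriers within 0.5 kcal/mol of each other. By charge is meant the IAO charge. The labelled atoms are the silicon Si7 of the silyl group and the ring carbons C9, C3, C6, C1 and C4 as drawn: Si7-C9 breaks, Si7-C3 forms, C9-C4 rises to a double bond, C6-C1 rises to a double bond, C3-C6 drops to a single bond and C1-C4 drops to a single bond. Signs aside, the labelled atoms bear about as much charge at the transition state as at the reactant end of the path. In every 100 steps computed alike whose labelled atoms bear about as much charge, signs aside, at the transition state, acetonitrile in the conductor-like model lowers the barrier in 51, raises it in 16 and leaves it about the same in 33: this step belongs to the 51 with the lower barrier; in SMD acetonitrile lowers this step's barrier.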